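Student: How high is the barrier when these two molecules close to a pyrazole, and what does the transition state look like?

Let us begin with what a forecaster had in hand before any number existed. It saw the drawn structures, the list of bonds that change, and the question; it saw no energy, no length and no bond order. The reaction is `[CH:5]#[N+:7][NH-:1].c1cncc([C:8]#[CH:2])c1>>c1cncc(-[c:8]2[cH:5][n:7][nH:1][cH:2]2)c1`, and partner A is `[CH:5]#[N+:7][NH-:1]`, which bears N1, C5 and N7, and partner B is `[CH:2]#[C:8]c1cccnc1`, which bears C2 and C8. Reading the drawing, partner A is a chain of three heavy atoms, C5, N7 and N1, with a formal positive charge on N7 and a formal negative charge on N1. Partner B is a pyridine ring that carries an ethynyl group, with C8 attached to the ring and C2 bearing the hydrogen. C5-C8 forms and N1-C2 forms, so a five-membered ring closes, and the pyridyl group sits on the ring carbon between C5 and C2.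

Now the reasoning. The forecaster reasoned that the unsubstituted dipole would be a very reactive one. It thought that the pyridyl group should help by drawing some electron density out of the alkyne. It also judged that joining the dipole carbon to the substituted alkyne carbon would be the less well paired way round, so the barrier should come out somewhat above that of the other orientation. As neither frontier interaction was expected to prevail, the forecaster expected the two new bonds to advance about evenly. The carbon-carbon contact should be stretched by the neighbouring aryl group, and the nitrogen end was expected to approach freely, so the forecaster guessed two close distances. With both bonds expected to be long still and a large release of energy expected on ring closure, the forecaster concluded that the saddle point would lie early.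

So much for the forecast; geometry comes next. At the saddle point the reacting atoms form a ring of five atoms. The optimised structure has C5-C8 at 2.35 Å at the transition state. On this carbon-carbon distance, the forecast of 2.28 Å for C5-C8 was 0.07 Å too short, which counts as a hit. The other new bond appears with N1-C2 at 2.35 Å. The forecast of 2.35 Å for N1-C2 was exactly right, which counts as a hit. For scale, the finished ring shows C5-C8 at 1.43 Å at the product end of the path and N1-C2 at 1.36 Å.

How far have the bonds come? A word on terms: by bond order is meant the Wiberg bond order in the IAO basis, by charge the IAO charge, at B3LYP-D3(BJ)/def2-SVP. The calculation finds that the bond order of C5-C8 at the transition state, 0.22, and that of N1-C2, 0.23, are about the same. Within the two partners there is a bond order of 2.15 for C5-N7 at the transition state and a bond order of 2.57 for C8-C2. Counted as progress, on average the two forming bonds stand at 17% of their change in bond order. As to where the saddle point lies on the path, the blind forecast that the transition state would be early holds: this is an early transition state.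

Now the energies, and their convention: barriers are counted from the complex of the two partners; unless something else is named they are given in electronic energy, in the gas phase, at ωB97M-V/def2-TZVP//B3LYP-D3(BJ)/def2-SVP. Splitting the climb into parts, the 10.6 kcal/mol of electronic energy to distort partner A, the 7.0 kcal/mol of electronic energy to distort partner B and the electronic interaction energy of -10.8 kcal/mol between them add up to the barrier of 6.8 kcal/mol in electronic energy above the separated molecules at B3LYP-D3(BJ)/def2-SVP in the gas phase. The ring closure itself comes with a reaction energy in electronic energy between the minima at the two ends of the path at ωB97M-V/def2-TZVP//B3LYP-D3(BJ)/def2-SVP in the gas phase that comes to -107.2 kcal/mol. Your question about the height is answered by a 12.8 kcal/mol barrier in electronic energy above the complex of the two partners at ωB97M-V/def2-TZVP//B3LYP-D3(BJ)/def2-SVP in the gas phase. Regarding that height, the blind forecast of 13.5 kcal/mol for the barrier in electronic energy above the complex of the two partners at ωB97M-V/def2-TZVP//B3LYP-D3(BJ)/def2-SVP in the gas phase was 0.7 kcal/mol too high, which counts as a hit.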